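Five bonds change in `C[C:5](C(=[OH+])[C:6](Cl)=[CH2:1])=[CH2:2]>>C[C+:5]1C(O)=[C:6](Cl)[CH2:1][CH2:2]1`: C2-C1, C2-C5, C6-C1, and the bonds from the carbonyl carbon to the oxygen and to C6. The step drawn here, read from left to right, is a Nazarov cyclisation. The reactant `[CH2:2]=[C:5](C)C(=[OH+])[C:6](=[CH2:1])Cl` is an open-chain protonated ketone that holds no ring. Its single positive charge is drawn on the oxygen, which carries one hydrogen and is double-bonded to a carbon that has no label. This carbonyl carbon stands between two vinyl arms. On one side it is bonded to C5, which bears a methyl group and is joined by a double bond to the terminal methylene carbon C2. On the other side it is bonded to C6, which bears a chlorine atom and is joined by a double bond to the terminal methylene carbon C1. The two methylene ends, C1 and C2, carry nothing but their hydrogens. The one bond formed is C2-C1, and it joins these two ends. No bond is broken outright. C2-C5 and C6-C1 each drop to a single bond. The product `C[C+:5]1[CH2:2][CH2:1][C:6](Cl)=C1O` has a five-membered carbon ring, which is new in this step. That ring runs from C5 through C2, C1 and C6 to the unlabelled carbon, which now bears a hydroxyl group and is double-bonded to C6. C6 keeps its chlorine atom, and C5 keeps its methyl group and now carries the positive charge. On geometries from B3LYP-D3(BJ)/def2-SVP throughout: electronic energies in the gas phase, with barriers from the reactant at its lowest located minimum. +0.8 kcal/mol: by so much this step's barrier moves from B3LYP-D3(BJ)/def2-SVP, 12.7 kcal/mol, to ωB97M-V/def2-TZVP, 13.5 kcal/mol. Its class, 133 steps computed alike, has a median of -1.3 kcal/mol for that change, with eight of ten from -3.5 kcal/mol to +0.5 kcal/mol: this step lies over the upper end of that span. The barrier at B3LYP-D3(BJ)/def2-SVP with the class's median added came within 2.2 kcal/mol of the barrier at ωB97M-V/def2-TZVP in eight of ten or more of these steps: allow for as much on a next step of the class. For this step the sum is 11.4 kcal/mol and the barrier at ωB97M-V/def2-TZVP 13.5 kcal/mol: 2.1 kcal/mol apart, within the allowance; the allowance is the longer of the span's two sides, so a step beyond the span's nearer end can still lie within the allowance; with nothing added the two barriers lie 0.8 kcal/mol apart; this step is one of the 133 steps counted.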